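Which bonds are new and which are gone in the step `C/[N:6]=[CH:3]/[O:7][C:2](=O)C1CCCC1>>C[N:6]([CH:3]=[O:7])[C:2](=O)C1CCCC1`, and what reaction energy does the calculation give for it?

The step drawn here, read from left to right, is a Mumm rearrangement.

A methyl group sits on N6, a hydrogen on C3, and a cyclopentyl group on the carbonyl carbon C2. The reactant is an acyl imidate and the product an imide, with one molecule on each side and the same atoms in both. Four labelled atoms take part: C2, C3, N6 and O7. In the reactant they are linked in the sequence C2, O7, C3, N6, so that C2 and N6 stand at the two ends of a chain of three bonds. N6 and C3 are joined there by a double bond, and O7 bridges C3 and the acyl carbon C2. On the product side N6-C2 is the new bond, and it joins the two ends of that chain. O7-C2 breaks, and O7 is gone from the acyl carbon. The same four atoms now run O7, C3, N6, C2, with O7 at the end of the chain as the oxygen of a formyl group. C3-O7 rises to a double bond. C3-N6 drops to a single bond. In the imide, N6 stands between the two carbonyl carbons C2 and C3.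

Both reaction energies are differences between the reactant and the product, each at its lowest located minimum, product side less reactant side; in this class one molecule becomes another; everything here is at B3LYP-D3(BJ)/def2-SVP in the gas phase, the geometries and harmonic frequencies too.

This step's reaction energy: -21.5 kcal/mol in electronic energy, -20.3 kcal/mol with zero-point energy; the correction is +1.2 kcal/mol.

Zero-point energy is what vibrations hold even at absolute zero; the number of molecules stays the same, so no free motion is traded for vibration: the correction comes from vibrations that have grown stiffer or softer.

For the 14,077 computed steps of whatever class in which one molecule becomes another, the largest with 26 non-hydrogen atoms, the corrections have their median at 0.0 kcal/mol; -0.9 kcal/mol to +1.8 kcal/mol holds four in five; without a class to go by, the estimate is the electronic reaction energy itself, give or take 1.8 kcal/mol.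

Counting this class alone, 147 steps give a median correction of +0.9 kcal/mol, four in five between +0.4 kcal/mol and +1.1 kcal/mol; this step lies over that range.

For a further step of the class: add 0.9 kcal/mol to its electronic reaction energy to obtain the one with zero-point energy; margin 0.5 kcal/mol, as far as that range reaches from the median; what the margin covers is the correction's spread, not the error of a reaction energy.

This step by the coarser rule: -21.5 kcal/mol unchanged, against -20.3 kcal/mol from the calculation, a gap of 1.2 kcal/mol, inside that rule's margin of 1.8 kcal/mol.

With the class's median instead, -21.5 kcal/mol plus 0.9 kcal/mol makes -20.6 kcal/mol, 0.3 kcal/mol away from the computed -20.3 kcal/mol, inside the class's margin of 0.5 kcal/mol; on this step the class's rule is the closer of the two; since the class's margin is the longer side of the class's range, a step beyond the end nearer the median can still lie inside that margin.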